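`O=[c:9]1[o:2][c:4](-c2ccc(-c3ccoc3)o2)[n:6][s:7]1>>O=[C:9]=[O:2].c1cc(-c2ccc([C:4]#[N+:6][S-:7])o2)co1`

`O=[c:9]1[o:2][c:4](-c2ccc(-c3cc(F)cc(F)c3)o2)[n:6][s:7]1>>O=[C:9]=[O:2].Fc1cc(F)cc(-c2ccc([C:4]#[N+:6][S-:7])o2)c1`

The two reactions drawn here belong to one class: read from left to right, each is a loss of carbon dioxide from a 1,3,4-oxathiazol-2-one to a nitrile sulfide.

The single change between the 3-furyl member and the 3,5-difluorophenyl member is the terminal ring. In the 3-furyl member this ring is a furan, attached through a carbon that is not bonded to the furan's oxygen; in the 3,5-difluorophenyl member it is a benzene ring with two fluorine atoms, each meta to the point of attachment. Each reactant contains a five-membered heterocycle made up of two carbons, one oxygen, one nitrogen and one sulfur. Within it, C9 carries an exocyclic carbonyl oxygen and is bonded to O2 and S7, while C4 is bonded to O2 and N6, and N6 is bonded to S7. C4 also bears a linking furan through a carbon next to that furan's oxygen, and the carbon on the other side of the same oxygen carries the changed group. This group therefore stands on no atom that gains or loses a bond and on no neighbour of such an atom. In both reactions C4-O2 and S7-C9 break, which splits the heterocycle into two molecules. C9, its carbonyl oxygen and O2 leave as carbon dioxide, and C9-O2 rises to a double bond. The other product keeps the linking furan and the changed group, and ends in C4, N6 and S7, drawn with a triple bond C4-N6, a positive formal charge on N6 and a negative formal charge on S7.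

The zero of both barriers is the reactant at its lowest located minimum; all barriers here are electronic energies from one level, B3LYP-D3(BJ)/def2-SVP; two barriers that lie 1.0 kcal/mol or less apart count as too close to call; the geometries come from the gas phase for both media. The barriers in the gas phase are 34.8 kcal/mol for the 3-furyl member and 35.4 kcal/mol for the 3,5-difluorophenyl member; the gap, 0.6 kcal/mol, is too close to call. In a conductor-like polarizable continuum model of toluene one finds a barrier of 34.3 kcal/mol for the 3-furyl member and of 35.5 kcal/mol for the 3,5-difluorophenyl member; the 3-furyl member's is the lower by 1.2 kcal/mol. Set against the gas phase, the conductor-like model of toluene moves the 3-furyl member's barrier by -0.5 kcal/mol and the 3,5-difluorophenyl member's by +0.1 kcal/mol: the gap (the 3,5-difluorophenyl member's barrier less the 3-furyl member's) goes from +0.6 kcal/mol to +1.2 kcal/mol and so moves by 0.6 kcal/mol. Taking the counted pairs of the class together, 189 pairs of 157 reactions, the median size of a barrier's move is 0.5 kcal/mol, that of a gap's move 0.3 kcal/mol; 0.6 kcal/mol or less holds for eight of ten gaps; where the gap is called in the gas phase, in 73 pairs, the order holds in the conductor-like model of toluene in 63, turns in none and is too close to call in 10; this pair is one of those counted. Where a further pair of the class comes in, the estimate of the gap in the conductor-like model of toluene is the gap in the gas phase, to within 0.6 kcal/mol in eight cases of ten; against a gap's 0.3 kcal/mol, a barrier's own median move is 0.5 kcal/mol: more, but not twice as much; what is counted is how the change of medium carries through a pair, not the error of the continuum model. The gap of this pair moves by 0.6 kcal/mol, which lies within the 0.6 kcal/mol of eight in ten; the order of the two is too close to call in the gas phase and called in the conductor-like model of toluene, with the 3-furyl member the lower.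

How often such an estimate holds was counted on some computed cases of the class; for further cases it may hold less often.

With the geometries unchanged, a better level, ωB97M-V/def2-TZVP, gives gas-phase barriers of 42.5 kcal/mol for the 3-furyl member and 43.9 kcal/mol for the 3,5-difluorophenyl member.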